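`C[C:3]#[N+:6][CH2-:8].C[C:7]#[C:1]c1cccc(Cl)c1`

A methyl group stands on C3 of the nitrile ylide and another on C7 of the alkyne in `C[C:3]#[N+:6][CH2-:8].C[C:7]#[C:1]c1cccc(Cl)c1>>C[C:3]1=[N:6][CH2:8][C:7](C)=[C:1]1c1cccc(Cl)c1`. The step drawn here, read from left to right, is a 1,3-dipolar cycloaddition of a nitrile ylide to an alkyne. In the ylide, C3 is triply bonded to N6, which bears the formal positive charge, and N6 is singly bonded to C8, a methylene end with the formal negative charge. C3 and C8 are the two termini of this three-atom unit. C1, the partner of C7 in the triple bond, bears a meta-chlorophenyl ring, and C7 and C1 are the two atoms that receive the termini. Two bonds form: C3-C1 joins the methyl-bearing ylide carbon to the aryl-bearing alkyne carbon, and C8-C7 joins the methylene end to the methyl-bearing alkyne carbon. New in the product is a five-membered ring of C3, N6, C8, C7 and C1, with no formal charge on N6 or C8. It holds a carbon-nitrogen double bond between C3 and N6 and a carbon-carbon double bond between C7 and C1, and C8 is now a ring methylene. Geometries from B3LYP-D3(BJ)/def2-SVP; on them electronic energies in the gas phase, barriers from the separated molecules. At M06-2X/def2-TZVP this step's barrier is 9.2 kcal/mol, at ωB97M-V/def2-TZVP 8.8 kcal/mol: a move by -0.4 kcal/mol. Of its class 143 steps are computed alike: for them that move has a median of -0.4 kcal/mol, and eight of ten lie between -0.7 kcal/mol and 0.0 kcal/mol: this step lies inside that span. In the median the class hardly moves, by -0.4 kcal/mol: what matters is the allowance; take the barrier at M06-2X/def2-TZVP of a next step computed alike and add the median of its class; the barrier at ωB97M-V/def2-TZVP should lie within 0.4 kcal/mol of that: it held in eight of ten or more of these steps. Taken as it is, this step's barrier at M06-2X/def2-TZVP misses the one at ωB97M-V/def2-TZVP by 0.4 kcal/mol; adding the median gives 8.8 kcal/mol and leaves 0.0 kcal/mol: within the allowance. The 143 steps counted include this step.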